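`C[N+:7]([B-:1](F)(F)[CH2:8][C:4](c1ccoc1)=[CH2:2])=[CH2:6]`

Look at the reactant with me and tell me what sits on the reacting atoms. Boron B1 carries two fluorines, the carbon C8 and the nitrogen N7, with a formal negative charge on B1 and a formal positive charge on N7. N7 also holds a methyl group and a double bond to the methylene end C6. C8 is a methylene group joined to C4, and C4 carries a furan ring and a double bond to the methylene end C2.

You can now read the step as drawn: `C[N+:7]([B-:1](F)(F)[CH2:8][C:4](c1ccoc1)=[CH2:2])=[CH2:6]>>C[N:7]([B:1](F)F)[CH2:6][CH2:2][C:4](c1ccoc1)=[CH2:8]`.

The step drawn here, read from left to right, is a transfer of the allyl group from boron to the imine carbon within the adduct of an allylborane with an imine, over a ring of six, giving an aminoborane.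

What has to change? C2-C6 forms, C8-B1 breaks, C4-C8 rises to a double bond, C2-C4 drops to a single bond, and N7-C6 drops to a single bond. At the saddle point the reacting atoms form a ring of six, a chair: count B1, N7, C6, C2, C4 and C8 for yourself.

Where was that saddle point found? It was optimised at B3LYP-D3(BJ)/def2-SVP, in the gas phase, along with the minima on both sides, and every other level you will meet is a single point on those geometries. Two questions are open. What does each other level do to the barrier, and how high is the barrier at each one?

What follows is electronic energy at B3LYP-D3(BJ)/def2-SVP in the gas phase, with each barrier counted from the reactant at its lowest located minimum, wherever nothing else is named.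

Take the dispersion term to begin with. At B3LYP-D3(BJ)/def2-SVP, in electronic energy, the D3(BJ) dispersion term lowers the barrier, counted from the reactant at its lowest located minimum, by 1.2 kcal/mol.

What about the basis set? Keep the functional and change the basis set, and you get this: going from B3LYP-D3(BJ)/def2-SVP to B3LYP-D3(BJ)/def2-TZVP//B3LYP-D3(BJ)/def2-SVP, in electronic energy in the gas phase, raises the barrier, counted from the reactant at its lowest located minimum, by 1.5 kcal/mol.

Two levels with other functionals remain, each on that same basis set. For the one of them, going from B3LYP-D3(BJ)/def2-SVP to M06-2X/def2-TZVP//B3LYP-D3(BJ)/def2-SVP, in electronic energy in the gas phase, raises the barrier, counted from the reactant at its lowest located minimum, by 2.9 kcal/mol. For the other, going from B3LYP-D3(BJ)/def2-SVP to ωB97M-V/def2-TZVP//B3LYP-D3(BJ)/def2-SVP, in electronic energy in the gas phase, raises the barrier, counted from the reactant at its lowest located minimum, by 3.3 kcal/mol.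

How high, then, is the barrier itself, level by level? With the saddle point and the minima on both sides kept as optimised at B3LYP-D3(BJ)/def2-SVP, the barrier in electronic energy above the reactant at its lowest located minimum in the gas phase comes to 3.6 kcal/mol at B3LYP-D3(BJ)/def2-SVP, 4.8 kcal/mol at B3LYP/def2-SVP, 5.1 kcal/mol at B3LYP-D3(BJ)/def2-TZVP, 6.5 kcal/mol at M06-2X/def2-TZVP and 6.9 kcal/mol at ωB97M-V/def2-TZVP.

Now turn to the other end of the path, the aminoborane `C=C(CCN(C)B(F)F)c1ccoc1`, and take the levels in the same order. The geometry's own level has a reaction energy of -22.7 kcal/mol in electronic energy between the reactant and the product, each at its lowest located minimum at B3LYP-D3(BJ)/def2-SVP in the gas phase. Beside it stands a reaction energy of -21.7 kcal/mol in electronic energy between the reactant and the product, each at its lowest located minimum at B3LYP/def2-SVP//B3LYP-D3(BJ)/def2-SVP in the gas phase. Next comes a reaction energy of -21.6 kcal/mol in electronic energy between the reactant and the product, each at its lowest located minimum at B3LYP-D3(BJ)/def2-TZVP//B3LYP-D3(BJ)/def2-SVP in the gas phase. The two remaining levels give a reaction energy of -23.5 kcal/mol in electronic energy between the reactant and the product, each at its lowest located minimum at M06-2X/def2-TZVP//B3LYP-D3(BJ)/def2-SVP in the gas phase and a reaction energy of -23.5 kcal/mol in electronic energy between the reactant and the product, each at its lowest located minimum at ωB97M-V/def2-TZVP//B3LYP-D3(BJ)/def2-SVP in the gas phase.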